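Which bonds have to be made and which broken in `CC(=O)[C:7]#[N+:1][O-:5].CC/[CH:6]=[CH:8]/C=O>>CC[C@@H:6]1[C:7](C(C)=O)=[N:1][O:5][C@H:8]1C=O`? C7-C6 and O5-C8 are the two bonds that form. No bond is broken outright. C7-N1 drops to a double bond and C6-C8 drops to a single bond, in the same step.

Which atoms carry what? The left-hand partner is a nitrile oxide: C7 is triply bonded to N1, N1 bears a formal positive charge, O5 bears a formal negative charge, and an acetyl group stands on C7. The right-hand partner is an alkene with an aldehyde group: C6 and C8 are joined by the double bond, C6 carries an ethyl group, and C8 carries the aldehyde group.

Which end of the nitrile oxide goes to which end of the alkene? The drawn product settles it. C7, the carbon with the acetyl group, is bonded to C6, the carbon with the ethyl group. O5 is bonded to C8, the carbon with the aldehyde group. The ethyl, acetyl and aldehyde groups stay on the atoms that held them.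

What does the product look like? C6, C7, N1, O5 and C8 are linked in one ring, with O5 bonded to both N1 and C8. C7-N1 is drawn as a double bond inside that ring, C6 and C8 are saturated ring carbons, each with one hydrogen and a defined stereocentre, and neither N1 nor O5 bears a formal charge.

What shape does the step take at its saddle point? The reacting atoms form a ring of five atoms there.

How high is the barrier to this step?

Energies are electronic, at B3LYP-D3(BJ)/def2-SVP; the barrier is counted from the complex of the two partners; each number in a solvent rests on single points at the gas-phase geometries and is set against the gas phase; 0.5 kcal/mol or less counts as about the same. The calculation gives a barrier of 12.6 kcal/mol in the gas phase.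

With the conductor-like model, acetonitrile lowers the barrier by 1.6 kcal/mol; toluene lowers it by 0.8 kcal/mol. With SMD, acetonitrile lowers the barrier by 1.4 kcal/mol; toluene lowers it by 0.4 kcal/mol: the second counts as about the same as in the gas phase.

For each solvent the two continuum models, the conductor-like one and SMD, give barriers within 0.5 kcal/mol of each other.

Charges are IAO charges. The labelled atoms are C7, N1 and O5 of the nitrile oxide and C6 and C8 of the alkene as drawn: at them C7-C6 and O5-C8 form, C7-N1 drops to a double bond and C6-C8 drops to a single bond. Signs aside, the labelled atoms bear 0.20 e less charge at the transition state than at the reactant end of the path. Of every 100 steps computed alike whose labelled atoms bear over 0.10 e less charge, signs aside, at the transition state, acetonitrile in the conductor-like model lowers the barrier in 31, leaves it about the same in 36 and raises it in 33: this step is one of the 31 with the lower barrier; in SMD acetonitrile lowers this step's barrier.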